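`Cl/[CH:8]=[CH:5]/[CH:7]=[CH2:9].C1CC1[CH:2]=[O:6]`

Two bonds have to be made: C8-C2 forms between one end of the diene and the aldehyde carbon, and C9-O6 forms between the other end of the diene and the aldehyde oxygen. No bond breaks outright. C8-C5, C7-C9 and C2-O6 each drop to a single bond, and C5-C7 rises to a double bond. The whole change is drawn as `Cl/[CH:8]=[CH:5]/[CH:7]=[CH2:9].C1CC1[CH:2]=[O:6]>>Cl[C@@H:8]1[CH:5]=[CH:7][CH2:9][O:6][C@H:2]1C1CC1`.

The four-carbon partner is `Cl/[CH:8]=[CH:5]/[CH:7]=[CH2:9]`, an open chain of C8, C5, C7 and C9 with two double bonds. C8 carries a chlorine atom and one hydrogen, and the double bond at C8 is drawn trans. C5 and C7 each carry one hydrogen and no substituent. C9 is a bare methylene end. The chlorine therefore sits directly on a reacting atom, the carbon that meets the aldehyde carbon, and the other end of the chain has no group on it.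

The second partner is `C1CC1[CH:2]=[O:6]`, cyclopropanecarbaldehyde. C2 carries one hydrogen and a cyclopropyl group, and O6 carries nothing else. The three-membered ring is attached directly to C2 and takes no part in the bond changes as drawn. The atoms C8, C5, C7, C9, O6 and C2 make up the reacting ring, and the path taken here is the exo one.

The product is `Cl[C@@H:8]1[CH:5]=[CH:7][CH2:9][O:6][C@H:2]1C1CC1`. Its ring has six members, five carbons and one oxygen. O6 is now an ether oxygen between C9 and C2, and C9 is a ring methylene joined to C7 and O6. The chlorine stays on C8, beside the ring double bond. C2 keeps its cyclopropyl group and its hydrogen, and stands between O6 and C8. The chlorine and the cyclopropyl group thus end up on neighbouring ring carbons, and both of these carbons are drawn as stereocentres with a defined configuration.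

As drawn, this reaction is a hetero-Diels-Alder reaction of a diene with a heterodienophile; a card of that class is counted over 36 such reactions that we have computed ourselves, each with a path that joins its two ends; all of them are computed here along the path that takes the exo approach, and pair butadiene or a 1-substituted open-chain diene with an aliphatic aldehyde. Energies are electronic energies at ωB97M-V/def2-TZVP//B3LYP-D3(BJ)/def2-SVP in the gas phase; a barrier counts from the separated molecules. On the card the middle eight tenths of the barriers run from 21.1 kcal/mol to 30.8 kcal/mol, around a median of 27.4 kcal/mol. The card's test on itself: each member is left out in turn and given the median of the others; the mean absolute error is 2.8 kcal/mol, and 50% of the estimates lie within two kcal/mol. For this reaction the estimate, the median of the other members, is 27.4 kcal/mol. Its calculated barrier is 28.2 kcal/mol. That lies inside the span of the card's middle eight tenths. The estimate missed by 0.8 kcal/mol, too low; that is smaller than the card's mean error of 2.8 kcal/mol. At the saddle point, C8-C2: between 2.00 Å and 2.19 Å in eight of ten of the card's reactions, 2.08 Å by the card's estimate, 2.10 Å in the calculation; C9-O6: between 1.87 Å and 2.05 Å in eight of ten of the card's reactions, 1.99 Å by the card's estimate, 1.95 Å in the calculation. The saddle point is central, judged by how far the bond changes have come.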